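Take the step as drawn, `C[C:9]1=[C:8](C)[C@@H:1](C(F)(F)F)[C:5]1=O>>C[C:9](/[C:8](C)=[CH:1]\C(F)(F)F)=[C:5]=O`, and start with what sits on the numbered carbons. C1 carries a hydrogen and the trifluoromethyl group, and it is the one stereocentre of the reactant. C5 is the ketone carbon, with its oxygen on a double bond, and it is joined to C1 on one side and to C9 on the other. C8 and C9 each carry a methyl group, and the two are linked by the ring double bond. C8 is also bonded to C1, so these carbons close a ring. Written without numbers, the reactant is `CC1=C(C)[C@@H](C(F)(F)F)C1=O`, a cyclobutenone, and its ring has four members. The carbon bearing the trifluoromethyl group thus has the carbonyl on one side and the ring double bond on the other.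

Now the product, `C[C:9](=[C:5]=O)/[C:8](C)=[CH:1]\C(F)(F)F`. It is an open chain with no ring left. The oxygen is still on C5, and C5 now has two double bonds, one to the oxygen and one to C9, which makes it a ketene carbon. C9 keeps its methyl group and is joined to C8 by a single bond. C8 keeps its methyl group and has a double bond to C1. C1 keeps its hydrogen and the trifluoromethyl group, and with three neighbours it is a stereocentre no longer. As drawn, the trifluoromethyl group and C9 stand on the same side of that double bond.

Setting the two drawings side by side gives the bond changes. One bond breaks: C5-C1. No bond forms between atoms that were apart in the reactant. C5-C9 rises to a double bond. C8-C1 rises to a double bond. C9-C8 drops to a single bond. All four changes belong to one step. How high is the barrier for this ring opening?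

No structure was relaxed in a solvent: each number there rests on single points at the gas-phase geometries and is set against the gas phase; energies are electronic, at B3LYP-D3(BJ)/def2-SVP, the barrier counted from the minimum at the reactant end of the path; 0.5 kcal/mol or less counts as about the same. The calculation finds a barrier of 28.6 kcal/mol in the gas phase. In acetonitrile the conductor-like model raises the barrier by 0.9 kcal/mol and SMD raises it by 1.1 kcal/mol. In toluene the conductor-like model raises the barrier by 0.5 kcal/mol and SMD raises it by 0.8 kcal/mol: the first counts as about the same as in the gas phase. In the conductor-like model the barrier comes out about the same in acetonitrile and in toluene: 0.4 kcal/mol apart. The charges are IAO charges. The labelled atoms are C1, C5, C8 and C9, the ring carbons of the reactant as drawn, and at them C5-C1 breaks, C5-C9 and C8-C1 rise to double bonds, and C9-C8 drops to a single bond. Signs aside, the labelled atoms bear 0.23 e more charge at the transition state than at the reactant end of the path. Of every 100 of the 2,962 steps computed alike whose labelled atoms bear over 0.10 e more charge, signs aside, at the transition state, acetonitrile in the conductor-like model lowers the barrier in 71, leaves it about the same in 20 and raises it in 9: this step is one of the 9 with the higher barrier; in SMD acetonitrile raises this step's barrier.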